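Start with the frontier orbitals of the two molecules in `CCC(=O)[C:5]#[N+:3][S-:8].FC(F)(F)[N:4]=[CH2:9]>>CCC(=O)[C:5]1=[N:3][S:8][CH2:9][N:4]1C(F)(F)F`. Partner A is `CCC(=O)[C:5]#[N+:3][S-:8]`, which bears N3, C5 and S8, and partner B is `[CH2:9]=[N:4]C(F)(F)F`, which bears N4 and C9. The orbital energies come out as the HOMO of partner A at -6.5 eV at B3LYP-D3(BJ)/def2-SVP and the LUMO of partner A at -2.7 eV at B3LYP-D3(BJ)/def2-SVP. On the other side stand the HOMO of partner B at -8.4 eV at B3LYP-D3(BJ)/def2-SVP and the LUMO of partner B at -1.7 eV at B3LYP-D3(BJ)/def2-SVP. Which filled orbital lies closer to the empty orbital of the other molecule? The gap from the HOMO of partner B to the LUMO of partner A at B3LYP-D3(BJ)/def2-SVP, 5.6 eV, is larger than the gap from the HOMO of partner A to the LUMO of partner B at B3LYP-D3(BJ)/def2-SVP, 4.8 eV.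

The step drawn here, read from left to right, is a 1,3-dipolar cycloaddition of a nitrile sulfide to an imine.

Now the structures. Two bonds form: C5-N4 and S8-C9. The product `CCC(=O)[C:5]1=[N:3][S:8][CH2:9][N:4]1C(F)(F)F` holds a ring of five atoms. C5-N3 is drawn triple in partner A and double in the product. N4-C9 drops to a single bond. C5 carries a carbonyl group with an ethyl chain, and N4 carries the trifluoromethyl group. C9 is a methylene end. In partner A, N3 bears a formal positive charge and S8 a formal negative one.

By bond order is meant the Wiberg bond order in the IAO basis, by charge the IAO charge, at B3LYP-D3(BJ)/def2-SVP. How far have the new bonds come at the saddle point? The saddle point shows lengths of 2.13 Å for C5-N4 and 2.56 Å for S8-C9 at the transition state. It has a single imaginary frequency of 271i cm-1. In the finished ring stand C5-N4 at 1.42 Å at the product end of the path and S8-C9 at 1.86 Å.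

How far along is that in bond order? On average the two forming bonds stand at 30% of their change in bond order at the transition state. The two old multiple bonds show C5-N3 with a bond order of 2.18 and N4-C9 with a bond order of 1.58. As for the place of this point between the two ends, the transition state is early, and the path has a single stage.

Which partner gives up electrons on the way? Partner A has given up 0.11 e of charge at the transition state, and partner B has taken up 0.11 e of charge at the transition state.

The energies come next. What follows is electronic energy at ωB97X-D/def2-TZVP on geometries from B3LYP-D3(BJ)/def2-SVP in the gas phase, with each barrier counted from the separated molecules, wherever nothing else is named. What does it cost to bend each partner into shape? The electronic distortion energy of partner A at B3LYP-D3(BJ)/def2-SVP in the gas phase, 15.9 kcal/mol, is larger than that of partner B, 5.0 kcal/mol. Against that bending stands an electronic interaction energy of -22.8 kcal/mol between the two distorted partners at the transition state at B3LYP-D3(BJ)/def2-SVP in the gas phase.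

How high is the climb? The calculation gives a barrier of 4.7 kcal/mol at ωB97X-D/def2-TZVP//B3LYP-D3(BJ)/def2-SVP in the gas phase, in electronic energy, above the separated molecules. Where does the step end? It ends with a -44.6 kcal/mol reaction energy at ωB97X-D/def2-TZVP//B3LYP-D3(BJ)/def2-SVP in the gas phase, in electronic energy, between the separate, relaxed molecules of the two sides.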